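Start with the groups on the reacting atoms in `CC(=O)c1ccc([C:2]#[CH:5])cc1.C[S:1][OH:7]>>CC(=O)c1ccc(/[CH:2]=[CH:5]/[S@@:1](C)=[O:7])cc1`. What does C2 carry? A benzene ring, which bears an acetyl group in the para position. And C5? One hydrogen, at the open end of the alkyne. S1 carries a methyl group and O7, and O7 carries H7. The step drawn here, read from left to right, is a syn addition of a sulfenic acid to an alkyne over five centres, giving the vinyl sulfoxide.

What are the two molecules on the left? One is a terminal alkyne with an aryl group, and C2-C5 is its triple bond. The other is the sulfenic acid, where S1 has two single bonds and H7 is the acid's hydrogen. What changes on the way to the right side? C2-H7 forms, C5-S1 forms, and O7-H7 breaks: H7 passes from O7 to C2. C2-C5 is drawn double in the product. The sulfur-oxygen bond, single on the left, is drawn double on the right. What do you find on the product's two alkene carbons? C2 carries the ring and the former H7, and C5 carries S1 and its own hydrogen. The ring and S1 are drawn on opposite sides of the double bond. S1 now bears the methyl group, O7 and C5, and it is drawn as a stereocentre.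

Both levels are run on one set of geometries, from B3LYP-D3(BJ)/def2-SVP; all energies are electronic energies in the gas phase; by reaction energy is meant the difference between the separate, relaxed molecules of the two sides. From M06-2X/def2-TZVP to ωB97M-V/def2-TZVP this step's reaction energy goes from -28.6 kcal/mol to -31.4 kcal/mol: a shift of -2.8 kcal/mol. Within the class, over 289 counted steps, shifts run from -3.4 kcal/mol to -2.6 kcal/mol in eight cases of ten, with a median of -2.9 kcal/mol; this step is among those counted and lies inside that span. On a further step of the class, the reaction energy at ωB97M-V/def2-TZVP is estimated as the one at M06-2X/def2-TZVP less 2.9 kcal/mol; the margin is 0.5 kcal/mol (how far the span above reaches from its median); the margin tells how well the one level can stand in for the other in this class, not how accurate either is. Applied to this step, the rule turns -28.6 kcal/mol into -31.5 kcal/mol (less 2.9 kcal/mol); the calculation at ωB97M-V/def2-TZVP has -31.4 kcal/mol, a gap of 0.1 kcal/mol, inside the margin.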